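A: The position that varies is one ring carbon, and it carries two like groups. Six groups are tried there: methyl, bromo, ethyl, methoxy, fluoro and chloro. The methyl member, as a reaction, is `CC1(C)C[C:5]([C:7](=[O:6])[O-:4])([N+:8](=[O:10])[O-:9])C1>>CC1(C)C[C:5](=[N+:8]([O-:10])[O-:9])C1.[C:7](=[O:6])=[O:4]`.

B: What do all six share?

A: The ring has four carbons in every member. C5 holds both a carboxylate group and a nitro group. C7-C5 breaks, and C7 leaves with O4 and O6 as carbon dioxide. That is the one bond drawn as breaking, and none is drawn as forming.

B: What happens around the break, as drawn?

A: O4-C7 rises to a double bond. C5-N8 rises to a double bond as well, and N8-O10 drops to a single bond. N8 keeps its formal positive charge and now stands between two negative oxygens. For the bromo member, the ring product is `[O-][N+]([O-])=C1CC(Br)(Br)C1` and the other product is `O=C=O`.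

B: Where does the varied group sit relative to those atoms?

A: Across the ring from C5. On each side, one methylene stands between C5 and the varied carbon. That carbon has no bond to C5, and each atom attached to it from the group is three bonds from C5.

B: How do the six sort, going by the drawings alone?

A: By the atom bound to the varied carbon. The methyl and ethyl members bind carbon there; the ethyl member is `CCC1(CC)CC(C(=O)[O-])([N+](=O)[O-])C1`. The methoxy member, `COC1(OC)CC(C(=O)[O-])([N+](=O)[O-])C1`, binds oxygen. The fluoro, chloro and bromo members bind a halogen; the fluoro member is `O=C([O-])C1([N+](=O)[O-])CC(F)(F)C1`.

B: Then two questions are open. How high is the barrier in each member, and which other quantity changes along with it?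

A: Before numbers enter, unless the sentence names something else, read every energy as electronic energy at ωB97M-V/def2-TZVP on geometries from B3LYP-D3(BJ)/ma-def2-SVP (with p functions on hydrogen) in a conductor-like polarizable continuum model of water and every barrier as measured from the minimum at the reactant end of the path; the geometries were optimised in that medium too.

B: How high is the climb from each reactant?

A: For the six reactants, in rising order of the barrier in electronic energy above the minimum at the reactant end of the path at ωB97M-V/def2-TZVP//B3LYP-D3(BJ)/ma-def2-SVP (with p functions on hydrogen) in a conductor-like polarizable continuum model of water: the bromo member, 16.9 kcal/mol, and the chloro member, 17.0 kcal/mol, about the same; the fluoro member, 19.1 kcal/mol, and the methoxy member, 19.5 kcal/mol, and the methyl member, 19.7 kcal/mol, and the ethyl member, 19.8 kcal/mol, about the same.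

B: And the whole spread?

A: Across the six it comes to a range of 2.9 kcal/mol between the lowest and the highest value of the barrier in electronic energy above the minimum at the reactant end of the path at ωB97M-V/def2-TZVP//B3LYP-D3(BJ)/ma-def2-SVP (with p functions on hydrogen) in a conductor-like polarizable continuum model of water in the series.

B: Take one other quantity at a time. What does the step cost from one end of the path to the other?

A: For the same six, in rising order of the reaction energy in electronic energy between the minima at the two ends of the path at ωB97M-V/def2-TZVP//B3LYP-D3(BJ)/ma-def2-SVP (with p functions on hydrogen) in a conductor-like polarizable continuum model of water: the bromo member, 11.4 kcal/mol, and the chloro member, 11.4 kcal/mol, about the same; the methoxy member, 13.3 kcal/mol, and the fluoro member, 13.4 kcal/mol, and the ethyl member, 13.9 kcal/mol, and the methyl member, 13.9 kcal/mol, about the same.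

B: Does the reaction energy go along with the barrier here?

A: Among the six members, in every pair that differs in both, the lower barrier in electronic energy above the minimum at the reactant end of the path at ωB97M-V/def2-TZVP//B3LYP-D3(BJ)/ma-def2-SVP (with p functions on hydrogen) in a conductor-like polarizable continuum model of water goes with the lower reaction energy between the minima at the two ends of the path.

B: Next, the atoms at the saddle point. Where does that point stand on the path?

A: One convention for what comes next: bond orders are Wiberg bond orders in the IAO basis and charges are IAO charges, at B3LYP-D3(BJ)/ma-def2-SVP (with p functions on hydrogen). Along the path, the transition state is late in all six members.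

B: What charge does C5 carry at that point, the carbon that stays in the ring? Take the members group by group, as the drawings sorted them.

A: The pair with carbon at the varied position shows -0.06 e on C5 at the transition state of the methyl member and -0.05 e on C5 at the transition state of the ethyl member. With oxygen there, the calculation has -0.06 e on C5 at the transition state of the methoxy member. The three halogen members show -0.08 e on C5 at the transition state of the fluoro member, -0.08 e on C5 at the transition state of the chloro member and -0.08 e on C5 at the transition state of the bromo member.

B: And C7, the carbon on its way out as carbon dioxide, in the same three groups?

A: The pair with carbon at the varied position has 0.64 e on C7 at the transition state of the methyl member and 0.63 e on C7 at the transition state of the ethyl member. The member with oxygen there has 0.64 e on C7 at the transition state of the methoxy member. The three halogen members have 0.64 e on C7 at the transition state of the fluoro member, 0.63 e on C7 at the transition state of the chloro member and 0.63 e on C7 at the transition state of the bromo member.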